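`C[C@@:1]1(CO)[CH:8]=[CH:4][CH2:5]1`

A methyl group and a hydroxymethyl group sit on C1, the quaternary ring carbon of the cyclobutene in `C[C@@:1]1(CO)[CH:8]=[CH:4][CH2:5]1>>C/[C:1](CO)=[CH:8]/[CH:4]=[CH2:5]`. As drawn, from left to right, this step is an electrocyclic ring opening of a cyclobutene. The four ring atoms of the reactant `C[C@@:1]1(CO)[CH:8]=[CH:4][CH2:5]1` run C1, C8, C4, C5 and back to C1. C8 and C4 are the two alkene carbons, each with one hydrogen, joined by the ring's double bond. C5 is a methylene carbon, bonded to C4 and to C1. C1 carries no hydrogen: its four bonds go to C8, C5, the methyl carbon and the carbon of the hydroxymethyl group. These are four different partners, so C1 is a stereocentre, and the structure draws it with a defined configuration. The hydroxyl oxygen is bonded to the hydroxymethyl carbon and is not one of the reacting atoms; the methyl and hydroxymethyl carbons keep their bonds to C1. The one sigma bond that breaks is C1-C5, the ring bond between the quaternary carbon and the methylene carbon, so the ring opens. C1-C8 rises to a double bond, C4-C5 rises to a double bond, and C8-C4 drops to a single bond. The product `[CH2:5]=[CH:4]/[CH:8]=[C:1](/C)CO` is an open-chain conjugated diene: C5 is now a terminal methylene, and C1 is an alkene carbon bearing the methyl and hydroxymethyl groups at the other end of the diene, no longer a stereocentre. Across C1-C8 the drawn geometry places the methyl group trans to C4 and the hydroxymethyl group cis to it. Geometries from B3LYP-D3(BJ)/def2-SVP; on them electronic energies in the gas phase, barriers from the reactant at its lowest located minimum. 34.3 kcal/mol at B3LYP/def2-SVP, 33.9 kcal/mol at B3LYP-D3(BJ)/def2-SVP: this step's barrier moves by -0.4 kcal/mol between the two. That move has a median of -0.7 kcal/mol in its class (208 steps computed alike) and runs from -1.0 kcal/mol to +0.1 kcal/mol in eight of ten: this step lies inside that span. Add the class's median to a barrier at B3LYP/def2-SVP: in eight of ten or more of these steps the sum lay within 0.8 kcal/mol of the barrier at B3LYP-D3(BJ)/def2-SVP; on a next step of the class allow for as much. On this step itself 34.3 kcal/mol with the median added gives 33.6 kcal/mol, 0.3 kcal/mol from the 33.9 kcal/mol at B3LYP-D3(BJ)/def2-SVP: within that allowance.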